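`c1ccc([N-:4][N+:5]#[CH:7])cc1.C[CH:9]=[CH2:3]`

What sits on and next to the reacting atoms? In the chain N4, N5, C7 of the left-hand molecule, a phenyl group stands on N4 and one hydrogen on C7. In the right-hand molecule, propene, a methyl group stands on C9, and C3 is the methylene end. The step as drawn is `c1ccc([N-:4][N+:5]#[CH:7])cc1.C[CH:9]=[CH2:3]>>C[C@H:9]1[N:4](c2ccccc2)[N:5]=[CH:7][CH2:3]1`.

As drawn, from left to right, this step is a 1,3-dipolar cycloaddition of a nitrile imine to an alkene.

What does each molecule bring? The left-hand molecule, `[CH:7]#[N+:5][N-:4]c1ccccc1`, carries a formal minus charge on N4 and a formal plus charge on N5, and C7-N5 is drawn as a triple bond. Propene, `[CH2:3]=[CH:9]C`, has its double bond between C3 and C9.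

Which bonds change? Two bonds form: C7-C3 joins the hydrogen-bearing end of the chain to the methylene end of propene, and N4-C9 joins the phenyl-bearing nitrogen to the methyl-bearing carbon. C3-C9 drops to a single bond, and C7-N5 drops to a double bond.

What is drawn at the end? The product, `C[C@@H:9]1[CH2:3][CH:7]=[N:5][N:4]1c1ccccc1`, is an uncharged five-membered ring of C9, N4, N5, C7 and C3. C9 is now a stereocentre, drawn as one enantiomer.

Barriers are told in electronic energy, at B3LYP-D3(BJ)/def2-SVP; the zero of every barrier is the separated molecules; nothing was optimised in a solvent model: the gas-phase geometries are kept, and the energy in such a model is computed on them as they are.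

From the gas phase to a conductor-like polarizable continuum model of acetonitrile this step's barrier goes from 2.2 kcal/mol to 3.7 kcal/mol, and the shift is +1.5 kcal/mol.

Taking the 217 counted steps of the class together, a median shift of +2.2 kcal/mol is found, and a span of +1.4 kcal/mol to +3.0 kcal/mol for eight of ten; this step is one of the counted; it lies within that span.

Where a further step of this class comes in, the barrier in the conductor-like model of acetonitrile is estimated as the one in the gas phase plus 2.2 kcal/mol; the margin on that is 0.8 kcal/mol (so far does the span reach from its median); the margin is as wide as the shift scatters in the class and says nothing of a model's accuracy.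

For the step at hand, 2.2 kcal/mol plus 2.2 kcal/mol gives 4.4 kcal/mol, while the conductor-like model of acetonitrile gives 3.7 kcal/mol, so that 0.7 kcal/mol lies between the two, inside the margin; with nothing added the gap would be 1.5 kcal/mol.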